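In `C[N:6]=[N+:1]=[N-:4].COC(=O)[C:3](CO)=[CH2:5]>>COC(=O)[C@@:3]1(CO)[N:6](C)[N:1]=[N:4][CH2:5]1`, the bonds to be made are N6-C3 and N4-C5, and none is drawn as broken outright. As drawn, from left to right, this step is a 1,3-dipolar cycloaddition of an azide to an alkene. The azide is methyl azide, a chain of three nitrogens: N6 carries the methyl group and is doubly bonded to N1, which bears the formal positive charge, and N1 is linked onward to the terminal N4, which bears the formal negative charge. The alkene has its double bond C3-C5 between C5, a methylene end, and C3, which carries a methyl ester group and a hydroxymethyl group. The methyl-bearing nitrogen N6 attaches to the substituted carbon C3, and the terminal N4 attaches to the methylene carbon C5. C3-C5 drops to a single bond, and N6-N1 drops to a single bond. The product is a neutral molecule with no formal charge on N1 or N4, and its ring runs through C3, N6, N1, N4 and C5. In it, N6 bears the methyl group, N1 and C3, while C3 is a stereocentre with four different neighbours, drawn as one configuration. A barrier is counted from the separated molecules; the level is B3LYP-D3(BJ)/def2-SVP throughout, and the kind of energy is electronic; every structure stays as optimised in the gas phase; a solvent model changes the energy alone. The barrier of this step is 10.8 kcal/mol in a conductor-like polarizable continuum model of acetonitrile, 9.2 kcal/mol in the SMD (solvation model based on density) continuum model of acetonitrile, a shift of -1.6 kcal/mol with the change of model. With 647 steps of this class counted, a median shift of -1.4 kcal/mol is found, and a span of -1.7 kcal/mol to -1.0 kcal/mol for eight of ten; this step, itself counted, lies within that span. With a further step of the class in view, take 1.4 kcal/mol off its barrier in the conductor-like model of acetonitrile to estimate the one in the SMD model of acetonitrile; that estimate has a margin of 0.4 kcal/mol, the span's greatest distance from the median; what the margin covers is the shift's spread among the counted steps, not a model's error. Worked through for this step, 10.8 kcal/mol less 1.4 kcal/mol equals 9.4 kcal/mol, and the calculation in the SMD model of acetonitrile has 9.2 kcal/mol, and that leaves 0.2 kcal/mol, inside the margin; with nothing taken off the gap would be 1.6 kcal/mol. On the same geometries the more reliable ωB97M-V/def2-TZVP puts this step's gas-phase barrier 7.9 kcal/mol higher than B3LYP-D3(BJ)/def2-SVP does.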